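`O(c1cccc(c1)C=C1[CH2:6][N:5]([CH2:7]1)[C:2](=[O:1])[NH:4][c:3]1cccnc1)c1ncc(C(F)(F)F)cc1`

Start with the bond that turns, C2-N5, in this molecule: `O(c1cccc(c1)C=C1[CH2:6][N:5]([CH2:7]1)[C:2](=[O:1])[NH:4][c:3]1cccnc1)c1ncc(C(F)(F)F)cc1`. C2 carries O1 and N4, and N4 holds a hydrogen and, through C3, a pyridine ring. N5 is the nitrogen of an azetidine ring, with C6 and C7 as its ring neighbours. The far ring carbon has a double bond out to a carbon bearing a benzene ring, and an oxygen bridge leads from that benzene ring to a second pyridine ring with a trifluoromethyl group. The motion is a turn about the bond from carbon to nitrogen in a urea. The drawing leaves several things open. Where do C6 and C7 go during the turn? Does C2-N5 stretch at the top? Does N5 change shape? Do C2-O1 and C2-N4 respond? How tall is the barrier, and do the two ends differ in energy? Both energies and geometries were produced by OrbMol v2 (a neural network potential). Watch the ring neighbours of N5 first. C6 and C7 trade places: C6 is on the side of O1 at the outset, C7 at the finish. The torsion angle O1-C2-N5-C6 reads 52° at the top, against about -20° at the outset and about 145° at the finish. The torsion O1-C2-N5-C7 reads -51° at the top, against about -145° at the outset and about 20° at the finish. At the top C6 and C7 straddle the carbonyl plane and lean toward O1. Now the turning bond and the nitrogen at its end. At the top C2-N5 comes to 1.44 Å; it is 1.37 Å at the outset and 1.37 Å at the finish. The total of the bond angles around N5 is 342° at the outset, about 320° at the top and 342° at the finish. Only one of the two ways over the top was calculated. Next come the other bonds at C2. C2-O1 is 1.22 Å at the outset, 1.21 Å at the top and 1.22 Å at the finish. The departure from flat about C2-N4 runs from about 0° at the outset to about 0° at the top and to about 5° at the finish. OrbMol v2 stands in for ωB97M-V with def2-TZVPD. That leaves the energies along this path. Counting starts at the first minimum, in gas-phase electronic energy. The path passes through a saddle point 7.0 kcal/mol above the start. The path was traced from a single initial conformer. End minus start is 0.0 kcal/mol, too little to call one the lower. C6 and C7 are alike in the drawing, so any gap between the ends comes from the shape of the rest.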